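The step is drawn as `CC[C:4](C(=O)OC)=[N+:9]=[N-:3].Br[C:2]#[CH:1]>>CC[C@@:4]1(C(=O)OC)[N:9]=[N:3][CH:1]=[C:2]1Br`. C4 carries an ethyl group and an ester group and is bonded to N9, which leads on to the terminal N3. In the other partner, C2 bears the bromine atom and C1 bears a hydrogen atom. The step drawn here, read from left to right, is a 1,3-dipolar cycloaddition of a diazo compound to an alkyne. C4-C2 and N3-C1 are the two bonds that form. C4-N9 drops to a single bond, and the triple bond C2-C1 becomes a double bond in a five-membered ring.

The forecaster reasoned that the bromine atom should resist approach at C2. It argued that the ester group would lower the occupied orbital of the dipole and weaken its donation into the alkyne. The forecaster thought that the alkyne was only weakly polarized, so neither orbital pairing should be strongly favourable. It also expected the alkyne carbons to bend out of linearity less easily than those of an alkene. The forecaster concluded that the barrier should stand above that of a simple activated alkene. For the overall change, it reasoned that two new sigma bonds would be gained for two pi bonds. It thought that the lost conjugation between the ester group and C4 would take part of that gain back, and it expected the quaternary centre to do the same.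

The level is ωB97M-V/def2-TZVP//B3LYP-D3(BJ)/def2-SVP in the gas phase, the energies are given in electronic energy and a barrier is counted from the separated molecules, unless something else is named. The calculation arrives at a barrier of 16.4 kcal/mol at ωB97M-V/def2-TZVP//B3LYP-D3(BJ)/def2-SVP in the gas phase, in electronic energy, above the separated molecules. The blind forecast of 21.0 kcal/mol for the barrier in electronic energy above the separated molecules at ωB97M-V/def2-TZVP//B3LYP-D3(BJ)/def2-SVP in the gas phase came out 4.6 kcal/mol too high.

The first correction brings a barrier of 17.0 kcal/mol at ωB97M-V/def2-TZVP//B3LYP-D3(BJ)/def2-SVP in the gas phase, in electronic energy with zero-point energy, above the separated molecules. Next comes a barrier of 16.4 kcal/mol at ωB97M-V/def2-TZVP//B3LYP-D3(BJ)/def2-SVP in the gas phase, in enthalpy, above the separated molecules. The activation term that enters the rate constant in transition-state theory is the difference between the transition state and its starting point at a given temperature. Its first value here is a barrier of 28.6 kcal/mol at ωB97M-V/def2-TZVP//B3LYP-D3(BJ)/def2-SVP in the gas phase, in free energy (harmonic, 1 atm), above the separated molecules. The treatment of the low modes gives a barrier of 29.0 kcal/mol at ωB97M-V/def2-TZVP//B3LYP-D3(BJ)/def2-SVP in the gas phase, in free energy (low modes after Grimme, 1 atm), above the separated molecules. A change of standard state brings a barrier of 26.7 kcal/mol at ωB97M-V/def2-TZVP//B3LYP-D3(BJ)/def2-SVP in the gas phase, in free energy (harmonic, 1 M), above the separated molecules. Both treatments at once give a barrier of 27.1 kcal/mol at ωB97M-V/def2-TZVP//B3LYP-D3(BJ)/def2-SVP in the gas phase, in free energy (low modes after Grimme, 1 M), above the separated molecules.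

From where is the climb counted? The path begins at a minimum of its own, and from there the calculation has a barrier of 20.4 kcal/mol at ωB97M-V/def2-TZVP//B3LYP-D3(BJ)/def2-SVP in the gas phase, in electronic energy, above the complex of the two partners. The same minimum yields a barrier of 23.9 kcal/mol at ωB97M-V/def2-TZVP//B3LYP-D3(BJ)/def2-SVP in the gas phase, in free energy (harmonic, 1 M), above the complex of the two partners. Counted from the complex of the two partners the barrier in electronic energy at B3LYP-D3(BJ)/def2-SVP in the gas phase is 5.6 kcal/mol higher than counted from the separated molecules. One caution: in a basis of this size each partner borrows the other's basis functions once the two are close, which lowers the complex and the transition state by a few kcal/mol against the separated molecules (basis-set superposition).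

That leaves the place where the step leads. The molecules show a reaction energy of -54.1 kcal/mol at ωB97M-V/def2-TZVP//B3LYP-D3(BJ)/def2-SVP in the gas phase, in electronic energy, between the separate, relaxed molecules of the two sides. The blind forecast of -42.0 kcal/mol for the reaction energy in electronic energy between the separate, relaxed molecules of the two sides at ωB97M-V/def2-TZVP//B3LYP-D3(BJ)/def2-SVP in the gas phase came out 12.1 kcal/mol too high. The path shows a reaction energy of -49.1 kcal/mol at ωB97M-V/def2-TZVP//B3LYP-D3(BJ)/def2-SVP in the gas phase, in electronic energy, between the minima at the two ends of the path.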